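What do this substrate and furan do to each other, and how high is the barrier?

Let us take it from the drawing: `N1(C(=C(O)c2ccccc2S1(=O)=O)C(/[CH:4]=[CH:6]/c1cn(nn1)CC(Nc1cc(C(F)(F)F)c(cc1)Cl)=O)=O)C.[cH:2]1o[cH:1][cH:5][cH:3]1>>C(n1cc(nn1)[C@H:6]1[C@@H:4]([C@@H:1]2O[C@H:2]1[CH:3]=[CH:5]2)C(=O)C1=C(O)c2c(cccc2)S(N1C)(=O)=O)C(Nc1cc(C(F)(F)F)c(Cl)cc1)=O`.

In the substrate, C4 and C6 are joined by a double bond. C4 carries the ketone carbonyl, whose other side joins the ring bearing the enol hydroxyl group. C6 carries a triazole ring, attached through a ring carbon. In the furan, C1 and C2 are the two carbons next to the ring oxygen, with C2 bonded to C3 and C1 bonded to C5.

Two bonds form, C6-C2 and C4-C1. In the product, C4-C6 becomes single, C3-C5 becomes double, and the oxygen bridges C1 and C2.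

As drawn, the step is a Diels-Alder reaction.

The forecaster reasoned that the ketone should polarise the alkene and make C6 the electrophilic end. The forecaster expected the C6-C2 distance to be clearly the shorter of the two at the saddle point. The forecaster reasoned that furan should resist reaction because it gives up its aromatic stabilisation. The forecaster thought that contact between the large substrate and the furan should lower the barrier somewhat. The forecaster judged that the lost conjugation and the single activating carbonyl should keep it from falling very low.

That leaves the energy, so how high does the barrier lie?

Energies and structures are those of the neural network potential OrbMol v2. The potential imitates ωB97M-V with def2-TZVPD. Energies and geometries both carry a correction from a small network trained on like steps at the potential's target DFT level. Values are gas-phase electronic energy, measured from the separated molecules.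

Now, how far apart are the reacting carbons at the transition state? The computed structure shows C6-C2 measuring 2.04 Å and C4-C1 at 2.16 Å at the transition state. The forecast of 2.05 Å for C6-C2 is 0.01 Å longer than the calculated value. On the other forming bond, the guess of 2.40 Å for C4-C1 is 0.24 Å longer than the calculated value.

Distances can be paired with bond orders. Charges and Wiberg bond orders stem from GFN2-xTB. The two new bonds show a C6-C2 bond order of 0.41 in the transition state and a C4-C1 bond order of 0.32. Around the furan ring the calculation finds a C2-C3 bond order of 1.27, a C3-C5 bond order of 1.56 and a C5-C1 bond order of 1.31. On the substrate side there is a C4-C6 bond order of 1.37.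

The calculation puts the step at a barrier of 21.7 kcal/mol. The blind guess of 16.0 kcal/mol for the barrier lies 5.7 kcal/mol under the calculated value. For the step as a whole there is an energy change of -17.1 kcal/mol between the separate, relaxed molecules of the two sides. The barrier rests on a single initial conformer. The carbonyl group on the alkene lies away from the diene (exo), and the other approach is not told here.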